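Start with what hangs on the reacting atoms. The first molecule is chloroketene, `ClC=[C:6]=[O:4]`. Its central ketene carbon is C6, which carries the oxygen O4 by a double bond. On its other side, C6 has a double bond to a carbon bearing one chlorine and one hydrogen. The second molecule is a ketene with two groups on its end carbon, `CO[C:5](C)=[C:8]=O`. That end carbon is C5, and the methoxy group and the methyl group both sit on it. C5 has a double bond to C8, the central ketene carbon, and C8 carries its own oxygen by a double bond.

In the reaction, C5-C6 forms between the end carbon of the one ketene and the central carbon of the other, C8-O4 forms between the second central carbon and the oxygen of chloroketene, C5-C8 drops to a single bond, and C6-O4 drops to a single bond.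

The product is `CO[C@@:5]1(C)/[C:6](=C/Cl)[O:4][C:8]1=O`. It holds a four-membered ring made of three carbons and one oxygen, and it contains every atom of both starting molecules. Going round the ring, C5 is bonded to C6, C6 to O4, O4 to C8, and C8 back to C5. The methoxy and methyl groups stay on C5, which now has four different neighbours and is the stereocentre of the product. The chlorine stays on its carbon, which lies outside the ring and is joined to C6 by a double bond, with its hydrogen still in place. O4 is now the ring oxygen, linking C6 and C8. C8 keeps its carbonyl oxygen, and with O4 beside it, that part of the ring is an ester.

This reaction's class has a card, which rests on 44 reactions of our own computing; each is, as drawn, a [2+2] cycloaddition of two ketenes to a 4-alkylidene beta-lactone (the diketene type), and has a path that joins its two ends; all of them pair ketene or a monosubstituted ketene with a disubstituted ketene, come from parent structures in which the group on the end carbon of one ketene and the second group, beside methyl, on the end carbon of the other are varied, and have 8 to 10 non-hydrogen atoms in all. Energies are electronic energies at ωB97M-V/def2-TZVP//B3LYP-D3(BJ)/def2-SVP in the gas phase; a barrier counts from the separated molecules. From 9.5 kcal/mol to 20.2 kcal/mol run the middle eight tenths of the card's barriers; the median of all is 15.7 kcal/mol. Tried on its own members, each left out in turn, the median of the others misses the calculated barrier by 3.5 kcal/mol on the mean; 43% of these estimates lie within two kcal/mol. For this reaction the estimate, the median of the other members, is 15.9 kcal/mol. The barrier from the calculation itself is 7.4 kcal/mol. That lies under the lower end of the span of the card's middle eight tenths. The estimate missed by 8.5 kcal/mol, too high; that is larger than the card's mean error of 3.5 kcal/mol. At the saddle point, for C5-C6 the card's middle eight tenths run from 1.63 Å to 2.05 Å, the card's estimate is 1.92 Å, the calculated length 1.89 Å; for C8-O4 the card's middle eight tenths run from 2.18 Å to 2.51 Å, the card's estimate is 2.42 Å, the calculated length 2.53 Å. The saddle point is early, judged by how far the bond changes have come.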